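I start with what is drawn: `C/[N:1]=[N+:6](/C)[O-:9].C[C:5]#[CH:2]>>C[N:1]1[N:6](C)[O:9][C:5](C)=[CH:2]1`. N1 carries a methyl group. N6 carries a methyl group and O9. C5 carries a methyl group, and C2 carries a hydrogen. N6 has the formal positive charge and O9 the formal negative one.

The step drawn here, read from left to right, is a 1,3-dipolar cycloaddition of an azoxy compound to an alkyne.

I count the changes next. Two bonds form: N1-C2 and O9-C5. N1-N6 drops to a single bond. C2-C5 is a triple bond on the left and a double bond on the right. The product is a ring of five atoms.

The forecaster reasoned that the azoxy unit would be a poor dipole with no good low-lying acceptor orbital. It thought the methyl groups on both nitrogens would hinder the approach of the alkyne. The forecaster thought the alkyne would be an unactivated partner with no electron-withdrawing group. It concluded that the approach would be sluggish.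

For the energy of the step, the forecaster reasoned that alkyne pi bonds would be weak and that trading them for new single bonds should pay. It thought the weak nitrogen-oxygen and nitrogen-nitrogen single bonds of the product would offset much of that gain. It expected the loss of the azoxy stabilisation to offset more. It concluded that the step should still be downhill by a reduced amount.

Now I fix my convention. Energies are given in electronic energy at ωB97M-V/def2-TZVP//B3LYP-D3(BJ)/def2-SVP in the gas phase, unless something else is named, and a barrier is counted from the separated molecules.

I go to the saddle point. The calculation arrives at a 28.0 kcal/mol barrier in electronic energy above the separated molecules at ωB97M-V/def2-TZVP//B3LYP-D3(BJ)/def2-SVP in the gas phase. The blind forecast of 28.0 kcal/mol for the barrier in electronic energy above the separated molecules at ωB97M-V/def2-TZVP//B3LYP-D3(BJ)/def2-SVP in the gas phase is exactly the calculated value and counts as a hit.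

I keep the geometries and swap only the level. The barrier in electronic energy above the separated molecules in the gas phase, always with the saddle point and the minima on both sides as optimised at B3LYP-D3(BJ)/def2-SVP, comes to 22.9 kcal/mol at B3LYP-D3(BJ)/def2-SVP, 27.3 kcal/mol at B3LYP-D3(BJ)/def2-TZVP, 29.0 kcal/mol at M06-2X/def2-TZVP and 28.0 kcal/mol at ωB97M-V/def2-TZVP. I set each against the geometry's own level. Set against B3LYP-D3(BJ)/def2-SVP, B3LYP-D3(BJ)/def2-TZVP//B3LYP-D3(BJ)/def2-SVP raises the barrier, counted from the separated molecules, by 4.4 kcal/mol, both in electronic energy in the gas phase. Next comes the other functional: set against B3LYP-D3(BJ)/def2-SVP, M06-2X/def2-TZVP//B3LYP-D3(BJ)/def2-SVP raises the barrier, counted from the separated molecules, by 6.1 kcal/mol, both in electronic energy in the gas phase.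

I add the continuum media last, one medium at a time, with two models each. Going from the gas phase to a conductor-like polarizable continuum model of acetonitrile at B3LYP-D3(BJ)/def2-SVP, in electronic energy, raises the barrier, counted from the separated molecules, by 3.8 kcal/mol. Going from the gas phase to the SMD (solvation model based on density) continuum model of acetonitrile at B3LYP-D3(BJ)/def2-SVP, in electronic energy, raises the barrier, counted from the separated molecules, by 3.3 kcal/mol. Then I take the other medium. Going from the gas phase to a conductor-like polarizable continuum model of toluene at B3LYP-D3(BJ)/def2-SVP, in electronic energy, raises the barrier, counted from the separated molecules, by 2.1 kcal/mol. Going from the gas phase to the SMD (solvation model based on density) continuum model of toluene at B3LYP-D3(BJ)/def2-SVP, in electronic energy, raises the barrier, counted from the separated molecules, by 1.6 kcal/mol.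

Where does the step lead? The step has a reaction energy in electronic energy between the separate, relaxed molecules of the two sides at ωB97M-V/def2-TZVP//B3LYP-D3(BJ)/def2-SVP in the gas phase that comes to -33.1 kcal/mol. The blind forecast of -15.0 kcal/mol for the reaction energy in electronic energy between the separate, relaxed molecules of the two sides at ωB97M-V/def2-TZVP//B3LYP-D3(BJ)/def2-SVP in the gas phase lies 18.1 kcal/mol over the calculated value. The path has a reaction energy in electronic energy between the minima at the two ends of the path at ωB97M-V/def2-TZVP//B3LYP-D3(BJ)/def2-SVP in the gas phase that comes to -28.4 kcal/mol. The same path has a reaction energy in electronic energy between the minima at the two ends of the path at B3LYP-D3(BJ)/def2-SVP in the gas phase that comes to -26.1 kcal/mol.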